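For the step `COC(=O)[CH:8]=[N+:6]=[N-:7].c1ccc(N=[C:4]=[S:3])cc1>>COC(=O)[C@@H:8]1[N:6]=[N:7][S:3]/[C:4]1=N/c1ccccc1`, what barrier and what reaction energy does each level of theory give, and how far does each barrier lie from that of the level at which the structures were optimised?

The reacting atoms form a ring of five atoms at the saddle point, running from C8 through N6, N7, S3 and C4 and back to C8. As drawn, from left to right, this step is a 1,3-dipolar cycloaddition of a diazo compound to an isothiocyanate.

The drawn structures say what has to change. C8 is the diazo carbon and carries the ester group and one hydrogen; N6 is the central nitrogen of the diazo unit and N7 its terminal nitrogen. C4 is the central carbon of the isothiocyanate, with S3 on one side and the nitrogen bearing the phenyl ring on the other. Two bonds form, C8-C4 and N7-S3. C8-N6 drops to a single bond, and C4-S3 drops to a single bond. The formal charges on N6 and N7 are gone in the drawn product, and the nitrogen bearing the phenyl ring keeps its double bond to C4, now outside the ring. The carbonyl group on C8 is s-trans at the saddle point, with its oxygen on the side of its bond to C8 away from the double bond C8-N6.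

The saddle point and the minima on both sides were optimised at B3LYP-D3(BJ)/def2-SVP, and every other level is a single point on those structures. Three questions stand open. How high does the saddle point lie above the separated molecules? On which side of zero does the reaction energy fall? How far does each other level stand from the barrier of the geometry's own level?

The level is B3LYP-D3(BJ)/def2-SVP in the gas phase and the energies are given in electronic energy, unless something else is named; a barrier is counted from the separated molecules. For the step as drawn, the calculation finds a barrier above the separated molecules, in electronic energy at B3LYP-D3(BJ)/def2-SVP in the gas phase that comes to 21.7 kcal/mol. Beside it stands a reaction energy between the separate, relaxed molecules of the two sides, in electronic energy at B3LYP-D3(BJ)/def2-SVP in the gas phase that comes to 0.7 kcal/mol.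

The next level, PBE0-D3(BJ)/def2-SVP, keeps the basis set of the optimisation. Its single point on the saddle point and the minima yields a barrier above the separated molecules, in electronic energy at PBE0-D3(BJ)/def2-SVP//B3LYP-D3(BJ)/def2-SVP in the gas phase that comes to 20.7 kcal/mol. The two sides of the step are then separated by a reaction energy between the separate, relaxed molecules of the two sides, in electronic energy at PBE0-D3(BJ)/def2-SVP//B3LYP-D3(BJ)/def2-SVP in the gas phase that comes to -4.3 kcal/mol. From B3LYP-D3(BJ)/def2-SVP to PBE0-D3(BJ)/def2-SVP//B3LYP-D3(BJ)/def2-SVP the barrier, counted from the separated molecules, moves by 1.0 kcal/mol, which counts as about the same; both barriers are in electronic energy in the gas phase.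

Another basis set enters with M06-2X/6-311+G(d,p). On the saddle point and the minima, the calculation delivers a barrier above the separated molecules, in electronic energy at M06-2X/6-311+G(d,p)//B3LYP-D3(BJ)/def2-SVP in the gas phase that comes to 24.7 kcal/mol. For the two sides of the step there is a reaction energy between the separate, relaxed molecules of the two sides, in electronic energy at M06-2X/6-311+G(d,p)//B3LYP-D3(BJ)/def2-SVP in the gas phase that comes to -2.8 kcal/mol. From B3LYP-D3(BJ)/def2-SVP to M06-2X/6-311+G(d,p)//B3LYP-D3(BJ)/def2-SVP the barrier, counted from the separated molecules, rises by 3.0 kcal/mol; both barriers are in electronic energy in the gas phase.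

Two levels with one shared basis set remain, ωB97M-V/def2-TZVP and ωB97X-D/def2-TZVP. Take the former. Its single point comes out as a barrier above the separated molecules, in electronic energy at ωB97M-V/def2-TZVP//B3LYP-D3(BJ)/def2-SVP in the gas phase that comes to 24.5 kcal/mol. The step itself has a reaction energy between the separate, relaxed molecules of the two sides, in electronic energy at ωB97M-V/def2-TZVP//B3LYP-D3(BJ)/def2-SVP in the gas phase that comes to -7.5 kcal/mol. From B3LYP-D3(BJ)/def2-SVP to ωB97M-V/def2-TZVP//B3LYP-D3(BJ)/def2-SVP the barrier, counted from the separated molecules, rises by 2.8 kcal/mol; both barriers are in electronic energy in the gas phase.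

The latter closes the series. Here the saddle point stands at a barrier above the separated molecules, in electronic energy at ωB97X-D/def2-TZVP//B3LYP-D3(BJ)/def2-SVP in the gas phase that comes to 27.9 kcal/mol. The two sides of the step show a reaction energy between the separate, relaxed molecules of the two sides, in electronic energy at ωB97X-D/def2-TZVP//B3LYP-D3(BJ)/def2-SVP in the gas phase that comes to -2.7 kcal/mol. From B3LYP-D3(BJ)/def2-SVP to ωB97X-D/def2-TZVP//B3LYP-D3(BJ)/def2-SVP the barrier, counted from the separated molecules, rises by 6.2 kcal/mol; both barriers are in electronic energy in the gas phase.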